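Look first at what sits on the reacting atoms of the two molecules. In the diene `CO/[CH:4]=[CH:5]\[CH:6]=[CH2:3]` you find a methoxy group on C4, while C3 at the other terminus is a bare methylene end. In the aldehyde `FC[CH:2]=[O:9]` a fluoromethyl group sits on C2, and O9 is the carbonyl oxygen.

Which bonds can form? The two ends of the diene can meet the two ends of the carbonyl in two ways. In the meta pairing C3-C2 forms and C4-O9 forms, as the exo meta path shows: `CO/[CH:4]=[CH:5]\[CH:6]=[CH2:3].FC[CH:2]=[O:9]>>CO[C@H:4]1[CH:5]=[CH:6][CH2:3][C@@H:2](CF)[O:9]1`. In the ortho pairing C4-C2 forms and C3-O9 forms, as the exo ortho path shows: `CO/[CH:4]=[CH:5]\[CH:6]=[CH2:3].FC[CH:2]=[O:9]>>CO[C@@H:4]1[CH:5]=[CH:6][CH2:3][O:9][C@@H:2]1CF`. On every path C2-O9 drops to a single bond, C4-C5 and C3-C6 drop to single bonds, and C5-C6 rises to a double bond. Each pairing comes as an endo path and as an exo path. That gives you four paths from the same starting molecules, and at each transition state the reacting atoms form a ring of six atoms.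

What might you predict from the drawings alone? The forecaster reasoned that polarity would decide the pairing. The forecaster reasoned that the methoxy group would push electron density through the diene and make C3 the most nucleophilic carbon. The forecaster expected C2 to be the electrophilic end of the carbonyl and O9 to be its nucleophilic end. The forecaster judged that C3 bonding to C2 and O9 closing onto C4 would be the matched pairing. The ortho pairing would be electronically backward and would put the two substituents on adjacent carbons. The forecaster expected that the meta paths would lie well below the ortho paths. The forecaster also expected that the endo arrangement would stabilise the developing charges better and would lie below exo in each pairing.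

One convention comes first: unless the sentence names something else, read every energy as electronic energy at ωB97M-V/def2-TZVP on geometries from B3LYP-D3(BJ)/def2-SVP in the gas phase and every barrier as measured from the separated molecules. The barriers, then: the blind forecast that the barriers would rise in the order the endo meta path, the exo meta path, the endo ortho path and the exo ortho path holds: in rising order of the barrier in electronic energy above the separated molecules at ωB97M-V/def2-TZVP//B3LYP-D3(BJ)/def2-SVP in the gas phase: the endo meta path, 17.8 kcal/mol; the exo meta path, 19.1 kcal/mol; the endo ortho path, 26.5 kcal/mol; the exo ortho path, 29.1 kcal/mol. Across the four paths you are looking at a range of 11.3 kcal/mol between the lowest and the highest value of the barrier in electronic energy above the separated molecules at ωB97M-V/def2-TZVP//B3LYP-D3(BJ)/def2-SVP in the gas phase in the series. The endo meta path is favoured over the exo meta path, of the paths computed. In the calculation the barrier in electronic energy above the separated molecules at ωB97M-V/def2-TZVP//B3LYP-D3(BJ)/def2-SVP in the gas phase of the exo meta path lies 1.3 kcal/mol above that of the endo meta path.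

Now to the transition states themselves. The charges are IAO charges and the bond orders are of Wiberg's kind, in the IAO basis, at B3LYP-D3(BJ)/def2-SVP. How far has each new bond come? Take the meta pairing, endo path to begin with. C3-C2 has made 50% of its change in bond order at the transition state of the endo meta path, and C4-O9 has made 28% of its change in bond order. At the transition state of the endo meta path, C3-C2 is further along than C4-O9. Turn to its exo counterpart. C3-C2 has made 50% of its change in bond order at the transition state of the exo meta path, and C4-O9 has made 28% of its change in bond order. At the transition state of the exo meta path, C3-C2 is further along than C4-O9.

What about the ortho pairing? C4-C2 has made 48% of its change in bond order at the transition state of the endo ortho path, and C3-O9 has made 40% of its change in bond order. Its exo counterpart comes next. C4-C2 has made 46% of its change in bond order at the transition state of the exo ortho path, and C3-O9 has made 42% of its change in bond order.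

Where does each saddle point sit along its path? The transition state of the endo meta path is early, and the transition state of the exo meta path is early. For the ortho pairing, the transition state of the endo ortho path is central, and the transition state of the exo ortho path is central.

Next, ask what the reacting carbons carry. The calculation places -0.31 e on C3 at the transition state of the endo meta path, 0.20 e on C4 and 0.15 e on C2. The exo meta path carries -0.31 e on C3 at the transition state of the exo meta path, 0.20 e on C4 and 0.15 e on C2. The endo ortho path carries 0.05 e on C4 at the transition state of the endo ortho path, -0.14 e on C3 and 0.13 e on C2. The exo ortho path carries 0.04 e on C4 at the transition state of the exo ortho path, -0.13 e on C3 and 0.12 e on C2. For the carbonyl oxygen, in rising order of the charge on O9 at the transition state: the endo meta path, -0.51 e, and the exo meta path, -0.51 e, about the same; the endo ortho path, -0.44 e, and the exo ortho path, -0.44 e, about the same.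

Does the charge on O9 go along with the barrier here?
Among the four paths, in every pair that differs in both, the lower barrier in electronic energy above the separated molecules at ωB97M-V/def2-TZVP//B3LYP-D3(BJ)/def2-SVP in the gas phase goes with the more negative charge on O9 at the transition state; in two further pairs the barrier differs though that charge does not.

Now the computed reaction energies. In rising order of the reaction energy in electronic energy between the separate, relaxed molecules of the two sides at ωB97M-V/def2-TZVP//B3LYP-D3(BJ)/def2-SVP in the gas phase: the endo meta path, -35.7 kcal/mol, and the exo meta path, -34.7 kcal/mol, about the same; the endo ortho path, -26.7 kcal/mol; the exo ortho path, -25.2 kcal/mol.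

Does the reaction energy go along with the barrier here?
Among the four paths, in every pair that differs in both, the lower barrier in electronic energy above the separated molecules at ωB97M-V/def2-TZVP//B3LYP-D3(BJ)/def2-SVP in the gas phase goes with the lower reaction energy between the separate, relaxed molecules of the two sides; in one further pair the barrier differs though the reaction energy does not.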